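Which bonds have to be made and which broken to turn the two molecules on the left into the ring on the right in `FC(F)(F)/[CH:6]=[CH:1]/[CH:5]=[CH2:8].N#C[C:3]#[C:7]C#N>>N#C[C:3]1=[C:7](C#N)[C@H:6](C(F)(F)F)[CH:1]=[CH:5][CH2:8]1`?

As drawn, from left to right, this step is a Diels-Alder reaction with an alkyne as the dienophile.

C8-C3 and C6-C7 are the two new bonds, and no pair of atoms drawn as bonded on the left comes apart. What is given up lies inside the multiple bonds. C8-C5 drops to a single bond, C1-C6 drops to a single bond, and C5-C1 rises to a double bond. C3-C7, a triple bond in `N#CC#CC#N`, is a double bond in `N#CC1=C(C#N)[C@H](C(F)(F)F)C=CC1`.

Now take the molecules one at a time. The left side holds two of them. `[CH2:8]=[CH:5]/[CH:1]=[CH:6]/C(F)(F)F` is an open chain of four carbons with two double bonds. Its two ends are the reacting ones: C8 is a methylene end with two hydrogens, and C6 carries one hydrogen and the trifluoromethyl group. `N#C[C:3]#[C:7]C#N` has its two reacting carbons, C3 and C7, joined to each other, and each of them bears a cyano group. The right side holds one molecule, a six-membered ring that runs C3, C7, C6, C1, C5, C8 and back to C3. In it, C6 is a stereocentre, drawn with one definite configuration.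

Each reaction energy is the difference between the separate, relaxed molecules of the two sides: what the product side has, less what the reactant side has; throughout this class two molecules become one; geometries, harmonic frequencies and energies are all computed at B3LYP-D3(BJ)/def2-SVP in the gas phase; each species counts as an ideal gas at 1 atm, 298.15 K.

The electronic reaction energy of this step, -64.4 kcal/mol, becomes -47.9 kcal/mol in free energy: the correction amounts to +16.5 kcal/mol.

The entropy term alone comes to +13.6 kcal/mol: the product is one molecule where two moved and turned freely, and that motion is now vibration; the remaining +2.9 kcal/mol of the correction comes from zero-point energy and thermal enthalpy.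

Over 22,021 computed steps of every class in which two molecules become one (up to 28 non-hydrogen atoms), the middle one of the corrections is +18.1 kcal/mol; four in five stay between +16.1 kcal/mol and +19.7 kcal/mol; for a step whose class is not counted, that gives: electronic reaction energy plus 18.1 kcal/mol, margin 2.0 kcal/mol. That margin comes from the classes counted, most of them cycloadditions, and does not hold for every class: many steps that join two molecules add only about 15 kcal/mol.

For the 121 steps counted in this class alone the correction has a median of +16.6 kcal/mol and spans +15.6 kcal/mol to +19.0 kcal/mol in four cases of five; this step lies inside that range.

The reaction energy in free energy of a further step of this class is estimated by its electronic reaction energy plus 16.6 kcal/mol, the margin being 2.4 kcal/mol, as far as that range reaches from the median; it is the correction's spread that the margin measures: how accurate the reaction energy is at this level is another matter.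

On this step, by the count of molecules alone, -64.4 kcal/mol plus 18.1 kcal/mol gives -46.3 kcal/mol, 1.6 kcal/mol from the computed -47.9 kcal/mol: inside the count's margin of 2.0 kcal/mol.

Worked with the class's median, -64.4 kcal/mol plus 16.6 kcal/mol comes to -47.8 kcal/mol, 0.1 kcal/mol from the computed -47.9 kcal/mol, inside the class's margin of 2.4 kcal/mol; on this step the class's rule is the closer of the two.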